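What lay open to the forecaster was the drawing of the reaction, labels included, with the list of bonds that change; what lay hidden was every number behind it. The drawing is this: `CCOc1cccc[n:5]1.C1CC1[CH2:7][Br:2]>>CCOc1cccc[n+:5]1[CH2:7]C1CC1.[Br-:2]`.

As drawn, from left to right, this step is a Menshutkin-type alkylation of an azine at nitrogen by an alkyl halide. Partner A is `CCOc1cccc[n:5]1`, which bears N5, and partner B is `[Br:2][CH2:7]C1CC1`, which bears Br2 and C7. Partner A is a six-membered ring with one nitrogen, and an ethoxy group stands on the ring carbon next to that nitrogen. Partner B is a three-membered carbon ring with a methylene group on it, and that methylene group holds the bromine. Reading across the arrow, N5 is the ring nitrogen and C7 is the methylene carbon. N5-C7 forms and C7-Br2 breaks. On the right of the arrow N5 carries a formal positive charge, and the bromine stands alone as the bromide anion.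

From the structures alone, the forecaster reasoned that the ethoxy group should feed electrons into the ring and onto the nitrogen. It also thought the oxygen would pull some electron density back inductively. More to the point, the forecaster judged that the ethoxy group would get in the way of the nitrogen on its approach to C7. That neighbour was expected to push the barrier above the one for the same ring without the group. The three-membered ring next to C7 should take up little room. Its bent bonds might also lend some electron density to the partial positive charge expected at C7. Bromide should be a good leaving group. The forecaster reasoned that the polar medium would stabilise the charge-separated transition state and lower the barrier. It concluded with one figure for the barrier above the complex of the two partners. It also guessed one length for each changing bond at the transition state. Both bonds were expected to be stretched there, N5-C7 beyond its final length and C7-Br2 beyond its starting length. The forecaster assumed that charge separation would grow along the path and that the continuum would stabilise it. The forecaster concluded that the transition state would be central.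

Now the calculation, beginning with how its energies are counted: barriers are counted from the complex of the two partners; unless something else is named they are given in electronic energy, in a conductor-like polarizable continuum model of acetonitrile, at ωB97M-V/def2-TZVP//B3LYP-D3(BJ)/ma-def2-SVP (with p functions on hydrogen); the geometries were optimised in that medium too. The path has a single stage. For the crossing itself, the calculation arrives at a barrier in electronic energy above the complex of the two partners at ωB97M-V/def2-TZVP//B3LYP-D3(BJ)/ma-def2-SVP (with p functions on hydrogen) in a conductor-like polarizable continuum model of acetonitrile that comes to 19.2 kcal/mol. The blind forecast of 23.0 kcal/mol for the barrier in electronic energy above the complex of the two partners at ωB97M-V/def2-TZVP//B3LYP-D3(BJ)/ma-def2-SVP (with p functions on hydrogen) in a conductor-like polarizable continuum model of acetonitrile was 3.8 kcal/mol too high. The whole step comes with a reaction energy of -18.0 kcal/mol in electronic energy between the minima at the two ends of the path at ωB97M-V/def2-TZVP//B3LYP-D3(BJ)/ma-def2-SVP (with p functions on hydrogen) in a conductor-like polarizable continuum model of acetonitrile.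

Back at the separate partners, the orbitals come next: the calculation places the HOMO of partner A at -6.7 eV at B3LYP-D3(BJ)/ma-def2-SVP (with p functions on hydrogen) beside the LUMO of partner B at -0.6 eV at B3LYP-D3(BJ)/ma-def2-SVP (with p functions on hydrogen). The reverse pairing has the HOMO of partner B at -7.7 eV at B3LYP-D3(BJ)/ma-def2-SVP (with p functions on hydrogen) beside the LUMO of partner A at -1.1 eV at B3LYP-D3(BJ)/ma-def2-SVP (with p functions on hydrogen). The gap from the HOMO of partner A to the LUMO of partner B at B3LYP-D3(BJ)/ma-def2-SVP (with p functions on hydrogen), 6.1 eV, is smaller than the gap from the HOMO of partner B to the LUMO of partner A at B3LYP-D3(BJ)/ma-def2-SVP (with p functions on hydrogen), 6.6 eV.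

The breaking bond comes next: the optimised structures show C7-Br2 measuring 2.01 Å at the reactant end of the path and C7-Br2 measuring 2.60 Å at the transition state. The forecast of 2.45 Å for C7-Br2 was 0.15 Å too short, which counts as a hit. The forming bond has N5-C7 measuring 1.49 Å at the product end of the path and N5-C7 measuring 2.37 Å at the transition state. The forecast of 2.05 Å for N5-C7 was 0.32 Å too short.

For the electrons in these bonds, bond orders are Wiberg bond orders in the IAO basis and charges are IAO charges, at B3LYP-D3(BJ)/ma-def2-SVP (with p functions on hydrogen). The ring nitrogen carries a charge of -0.35 e on N5 at the reactant end of the path and a charge of -0.26 e on N5 at the transition state. The methylene carbon carries a charge of -0.23 e on C7 at the reactant end of the path and a charge of -0.06 e on C7 at the transition state. The bromine carries a charge of -0.17 e on Br2 at the reactant end of the path and a charge of -0.69 e on Br2 at the transition state. The two changing bonds show N5-C7 with a bond order of 0.21 and C7-Br2 with a bond order of 0.40. N5-C7 has covered 22% of the way to its product bond order, and C7-Br2 has covered 57% of the way to its product bond order. At the transition state, C7-Br2 is further along than N5-C7. The two forming and breaking bonds have made 39% of their change in bond order on average at the transition state. And the look of the transition state: the blind forecast that the transition state would be central does not hold: this is an early transition state.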